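The structure is drawn as `Clc1cc(c(-c2c(c3c(cccc3)[nH]2)[C:6]([c:10]2c3ccccc3[nH:7][c:4]2-[c:1]2[cH:2]cc(Cl)c[c:9]2[Cl:3])=C)cc1)Cl`. Both geometries and energies come from the neural network potential OrbMol v2. The walk starts at the terminal methylene carbon, which is doubly bonded to C6. C6 carries two indole units, each attached through the carbon of its five-membered ring that lies beside the fused benzene ring. The unlabelled unit bears its own dichlorophenyl ring and stays outside the motion. In the labelled unit, C6 is bonded to C10, and the five-membered ring runs from C10 through C4 to N7, which carries H7. C4 also carries the second labelled ring, a benzene ring with chlorine on C9 and on the carbon opposite C1. The single bond C4-C1 joins the two rings and is the axis of the motion. The step is the passage of two joined aromatic rings through one plane. Next to the axis, C9 bears a chlorine, C2 bears a hydrogen, C10 bears an alkene or imine carbon and N7 bears a hydrogen. Going through the plane brings C10 past C2 and N7 past C9. The drawing leaves three questions open. How far do the rings turn at each stage? Which contacts form on the two edges during the passage? What does the passage cost, and where does the end lie against the start? At the top of the barrier the twist of one ring against the other comes to 10°; it is about 35° in the starting form and about 55° in the final form. At the top of the barrier the torsion C10-C4-C1-C9 comes to 170°. On the edge where C10 faces C2, the closest contact at the top of the barrier is C6···H2 at 2.29 Å. At the top of the barrier, where N7 meets C9, H7···Cl3 is down to 2.24 Å. The angle C10-C4-C1 reads 130° at the top of the barrier, against 128° in the starting form and 130° in the final form. The potential mimics ωB97M-V with def2-TZVPD. C4-C1 reads 1.48 Å at the top of the barrier, against 1.47 Å in the starting form and 1.48 Å in the final form. Energies are gas-phase electronic energy, counted from the first minimum, except where stated. The passage carries a barrier of 5.2 kcal/mol in electronic energy. The barrier is that of a single starting conformer. With thermal terms added, the same step carries a barrier of 6.2 kcal/mol in free energy at 298 K, low modes after Grimme. The summit stands at 2.0 kcal/mol in electronic energy for the reverse step. The end lies 3.2 kcal/mol above the start in electronic energy. In free energy at 298 K the end lies at 2.8 kcal/mol against the start. A second flat form, C10 beside C9, was left out.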